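Student: When someone quotes "the barrier" for this cycloaddition, which number do they mean?

Tutor: Let us start with the structures. The dipole `Br[C:1]#[N+:9][O-:4]` carries a bromine on C1, and its oxygen O4 bears the formal negative charge beside the positively charged N9. In the alkene `C[N:2](C)/[CH:5]=[CH:7]/C=O`, C5 holds the dimethylamino nitrogen N2 and C7 holds the aldehyde group. In the same step C1-C5 forms and O4-C7 forms, which gives `C[N:2](C)[C@@H:5]1[C:1](Br)=[N:9][O:4][C@H:7]1C=O`. The product contains a five-membered ring.

The forecaster reasoned that the amino group pushes electron density through C5 onto C7, and that the dipole has an electrophilic carbon end and a nucleophilic oxygen end. It reasoned that the bromine narrows the frontier gap, so the activation energy should stay small. For the reaction energy, the forecaster argued that trading two pi bonds for two sigma bonds should release much energy. It expected the lost conjugation of the alkene to take back part of that release.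

Now a convention is needed: energies are given in electronic energy at ωB97M-V/def2-TZVP//B3LYP-D3(BJ)/def2-SVP in the gas phase, unless something else is named, and a barrier is counted from the separated molecules. For the saddle point the calculation finds a 15.7 kcal/mol barrier in electronic energy above the separated molecules at ωB97M-V/def2-TZVP//B3LYP-D3(BJ)/def2-SVP in the gas phase. On the height of the climb, the blind forecast of 9.0 kcal/mol for the barrier in electronic energy above the separated molecules at ωB97M-V/def2-TZVP//B3LYP-D3(BJ)/def2-SVP in the gas phase came out 6.7 kcal/mol too low. The blind forecast of -42.0 kcal/mol for the reaction energy in electronic energy between the separate, relaxed molecules of the two sides at ωB97M-V/def2-TZVP//B3LYP-D3(BJ)/def2-SVP in the gas phase came out 0.9 kcal/mol too high, which counts as a hit.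

That was the bare electronic energy, and other kinds can be quoted for the same saddle point. Zero-point energy is the vibrational energy that a molecule keeps even in its lowest vibrational state. With that correction, going from electronic energy to electronic energy with zero-point energy at B3LYP-D3(BJ)/def2-SVP in the gas phase moves the barrier, counted from the separated molecules, by 0.4 kcal/mol, which counts as about the same. One kind onward, going from electronic energy to enthalpy at B3LYP-D3(BJ)/def2-SVP in the gas phase moves the barrier, counted from the separated molecules, by 0.5 kcal/mol, which counts as about the same. The free energy is another matter: going from electronic energy to free energy (harmonic, 1 atm) at B3LYP-D3(BJ)/def2-SVP in the gas phase raises the barrier, counted from the separated molecules, by 13.0 kcal/mol. Treating the low modes differently leaves a 28.8 kcal/mol barrier in free energy (low modes after Grimme, 1 atm) above the separated molecules at ωB97M-V/def2-TZVP//B3LYP-D3(BJ)/def2-SVP in the gas phase. The standard state remains, and with the harmonic treatment the same saddle point has a 26.8 kcal/mol barrier in free energy (harmonic, 1 M) above the separated molecules at ωB97M-V/def2-TZVP//B3LYP-D3(BJ)/def2-SVP in the gas phase.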